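The forecaster could see the drawn structures, the bonds that change, the level and the medium, and it could see no computed number. The reaction as drawn is `O=[c:6]1[o:7][c:8](-c2cccc(-c3cccnc3)c2)[n:5][s:9]1>>O=[C:6]=[O:7].c1cncc(-c2cccc([C:8]#[N+:5][S-:9])c2)c1`. As drawn, from left to right, this step is a loss of carbon dioxide from a 1,3,4-oxathiazol-2-one to a nitrile sulfide.

The ring of the reactant has five atoms: C6, O7, C8, N5 and S9. C6 bears the exocyclic oxygen and is joined to O7 and to S9. C8 is joined to O7 and to N5, and it carries a phenyl ring with a pyridyl group at its meta position. N5 is joined to S9. Two ring bonds break, C8-O7 and S9-C6, and no bond forms in the drawing. C6 leaves with its two oxygens as carbon dioxide, `O=[C:6]=[O:7]`, while C8, N5 and S9 remain as the chain of the nitrile sulfide `[S-:9][N+:5]#[C:8]c1cccc(-c2cccnc2)c1`. In the drawn products C8-N5 is a triple bond and C6-O7 is a double bond. The questions raised by these structures are how far each breaking bond stretches at the transition state, where that state lies along the path, and how high it stands.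

The forecaster reasoned that C8-O7 should stretch strongly at the transition state because its cleavage would turn C8 from an ester-like carbon into a nitrile carbon. S9-C6 should also be well extended, somewhat beyond C8-O7 in absolute length. The forecaster argued that the product dipole would be high in energy. The ring would have to be largely unravelled before the carbon dioxide fragment could straighten and gain its stabilisation, so the transition state should lie late along the path. The forecaster judged the barrier from the same structures: a delocalised heterocycle would be destroyed and a dipole would be built, and that cost should set its height.

The computed path comes next, beginning with the bond lengths. The calculation sets out with C8-O7 measuring 1.37 Å at the reactant end of the path and comes to C8-O7 measuring 2.05 Å at the transition state. The forecast of 2.00 Å for C8-O7 was 0.05 Å too short, which counts as a hit. The second breaking bond starts from S9-C6 measuring 1.79 Å at the reactant end of the path and arrives at S9-C6 measuring 2.21 Å at the transition state. The forecast of 2.30 Å for S9-C6 was 0.09 Å too long, which counts as a hit.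

Charges are IAO charges and bond orders are Wiberg bond orders in the IAO basis, at B3LYP-D3(BJ)/def2-SVP. How far have the two bonds come? The optimised structure has a C8-O7 bond order of 0.27 at the transition state and an S9-C6 bond order of 0.51. C8-O7 has covered 74% of the way to its product bond order, while S9-C6 has covered 51% of the way to its product bond order. On average the two breaking bonds stand at 62% of their change in bond order. The blind forecast that the transition state would be late holds: the saddle point is late.

The path has a single stage, with a synchronicity of 0.81 at the transition state. Along the path S9-C6 lags behind C8-O7. Two other ring bonds carry a C8-N5 bond order of 2.22 at the transition state and a C6-O7 bond order of 1.55.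

The charges on the ring atoms complete the structural account. The sulfur end runs from S9 with a charge of 0.35 e at the reactant end of the path to S9 with a charge of 0.10 e at the transition state. The carbonyl carbon runs from C6 with a charge of 0.37 e at the reactant end of the path to C6 with a charge of 0.52 e at the transition state. The ring oxygen goes from O7 with a charge of -0.29 e at the reactant end of the path to O7 with a charge of -0.43 e at the transition state. The aryl-bearing carbon goes from C8 with a charge of 0.32 e at the reactant end of the path to C8 with a charge of 0.29 e at the transition state.

The energies of the step remain. Unless something else is named, an energy here is an electronic energy at ωB97M-V/def2-TZVP on geometries from B3LYP-D3(BJ)/def2-SVP in the gas phase, and a barrier is counted from the minimum at the reactant end of the path. The calculation places the step at a reaction energy of 17.7 kcal/mol in electronic energy between the minima at the two ends of the path at ωB97M-V/def2-TZVP//B3LYP-D3(BJ)/def2-SVP in the gas phase. Continuum models of two media come next. Going from the gas phase to the SMD (solvation model based on density) continuum model of acetonitrile at B3LYP-D3(BJ)/def2-SVP, in electronic energy, lowers the barrier, counted from the reactant at its lowest located minimum, by 1.6 kcal/mol. Going from the gas phase to the SMD (solvation model based on density) continuum model of toluene at B3LYP-D3(BJ)/def2-SVP, in electronic energy, moves the barrier, counted from the reactant at its lowest located minimum, by 0.9 kcal/mol, which counts as about the same.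

The height of the barrier comes last. The barrier in electronic energy above the minimum at the reactant end of the path in the gas phase, always with the saddle point and the minima on both sides as optimised at B3LYP-D3(BJ)/def2-SVP, comes to 34.2 kcal/mol at B3LYP-D3(BJ)/def2-SVP, 34.7 kcal/mol at B3LYP/6-31G(d), 40.4 kcal/mol at PBE0-D3(BJ)/def2-SVP, 41.3 kcal/mol at PBE0-D3(BJ)/def2-TZVP and 42.0 kcal/mol at ωB97M-V/def2-TZVP. The blind forecast of 31.0 kcal/mol for the barrier in electronic energy above the minimum at the reactant end of the path at ωB97M-V/def2-TZVP//B3LYP-D3(BJ)/def2-SVP in the gas phase was 11.0 kcal/mol too low.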